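`C[C:5](=[O:6])[N-:9][N+:3]#[C:1]C(F)F`

A methyl group and the oxygen O6 sit on C5, and a difluoromethyl group sits on C1, in the reaction `C[C:5](=[O:6])[N-:9][N+:3]#[C:1]C(F)F>>C[c:5]1[o:6][c:1](C(F)F)[n:3][n:9]1`.

As drawn, from left to right, this step is a ring closure of an N-acyl nitrile imine to a 1,3,4-oxadiazole.

What are the two ends of the reactant? One end is the acetyl group on N9, with its carbon C5 double-bonded to O6. The other end is C1, triple-bonded to N3, and N3 is joined to N9. As drawn, N9 carries a negative formal charge and N3 a positive one.

Which bond is new? C1-O6 forms, and it closes a ring through C5, N9 and N3. The product is a five-membered ring with no formal charge on any atom.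

What becomes of the bonds next to the new one? C5-O6 drops to a single bond. N9-C5 rises to a double bond. C1-N3, drawn triple in the reactant, is drawn double in the product.

As its zero a barrier has the reactant at its lowest located minimum; every barrier here is an electronic energy at B3LYP-D3(BJ)/def2-SVP; the geometries are those optimised in the gas phase, and a solvent model enters by single-point energies on them.

For this step the calculation gives a barrier of 7.5 kcal/mol in the gas phase and of 8.0 kcal/mol in a conductor-like polarizable continuum model of toluene, a shift of +0.5 kcal/mol with the change of medium.

In the class as counted, 134 steps, the median of the shifts is +0.8 kcal/mol, and +0.3 kcal/mol to +1.0 kcal/mol is the span of eight in ten; this step is one of the counted; it lies within that span.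

As for a further step of this class, to get the barrier in the conductor-like model of toluene, add 0.8 kcal/mol to the one in the gas phase; the margin that goes with the estimate is 0.5 kcal/mol (so far does the span reach from its median); what the margin covers is the shift's spread among the counted steps, not a model's error; with 0.5 kcal/mol of margin on 0.8 kcal/mol, eight cases of ten share the sign of the shift, while its size runs from +0.3 kcal/mol to +1.0 kcal/mol.

Worked through for this step, 7.5 kcal/mol plus 0.8 kcal/mol equals 8.3 kcal/mol; in the conductor-like model of toluene the calculation finds 8.0 kcal/mol, and that leaves 0.3 kcal/mol, inside the margin; the barrier in the gas phase, left as it is, lies 0.5 kcal/mol from the value computed in the conductor-like model of toluene.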